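The forecaster's first thought on seeing `c1ccc([N-:2][N+:7]#[CH:6])cc1.c1cc(C[C:8]#[CH:5])co1>>c1ccc(-[n:2]2[n:7][cH:6][c:8](Cc3ccoc3)[cH:5]2)cc1` would be of a five-membered ring closing. The step drawn here, read from left to right, is a 1,3-dipolar cycloaddition of a nitrile imine to an alkyne. Partner A is `[CH:6]#[N+:7][N-:2]c1ccccc1`, which bears N2, C6 and N7, and partner B is `[CH:5]#[C:8]Cc1ccoc1`, which bears C5 and C8.

I read the drawing before anything else. Partner A has a chain of three atoms: N2, N7 and C6. N2 carries the phenyl ring and a formal negative charge. N7 carries a formal positive charge. C6 carries one hydrogen. Partner B ends in a triple bond between C8 and C5. C5 is the terminal carbon. C8 carries a methylene group, and that methylene group leads to a furan ring. The new bonds are C6-C8 and N2-C5. The product ring holds N2, N7, C6, C8 and C5.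

Now I take the forecaster's reasoning one step at a time. The forecaster reasoned that only pi bonds would break. It judged the step strongly exothermic. It concluded that the saddle point should sit early. Both forming bonds should still be long there.

I turn to the ends of those bonds. The forecaster thought C6 the more nucleophilic end of the dipole. It argued that the phenyl group on N2 should slow that nitrogen. It expected C6-C8 to be the shorter of the two contacts and N2-C5 clearly longer.

Then comes the height of the climb. The forecaster reasoned that a nitrile imine with a hydrogen on carbon should be very reactive. It expected the pairing of C6 with the substituted carbon C8 to add to the barrier.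

I leave the forecast here and go to the calculation. First I fix the convention for energies: unless something else is named, an energy here is an enthalpy at ωB97M-V/def2-TZVP on geometries from B3LYP-D3(BJ)/def2-SVP in the gas phase and a barrier is counted from the separated molecules. For the overall change I take a -104.6 kcal/mol reaction energy at ωB97M-V/def2-TZVP//B3LYP-D3(BJ)/def2-SVP in the gas phase, in enthalpy, between the separate, relaxed molecules of the two sides. The path runs in one stage. The computed climb is a barrier of 8.9 kcal/mol at ωB97M-V/def2-TZVP//B3LYP-D3(BJ)/def2-SVP in the gas phase, in enthalpy, above the separated molecules. The blind forecast of 11.0 kcal/mol for the barrier in enthalpy above the separated molecules at ωB97M-V/def2-TZVP//B3LYP-D3(BJ)/def2-SVP in the gas phase proved 2.1 kcal/mol too high.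

Now the saddle point itself. For the new carbon-carbon contact I read C6-C8 measuring 2.29 Å at the transition state. The forecast of 2.25 Å for C6-C8 proved 0.04 Å too short, which counts as a hit. In the finished ring I find C6-C8 measuring 1.42 Å at the product end of the path.

I move to the new nitrogen-carbon contact. The optimised structure has N2-C5 measuring 2.45 Å at the transition state. The forecast of 2.55 Å for N2-C5 proved 0.10 Å too long, which counts as a hit. In the finished ring I find N2-C5 measuring 1.37 Å at the product end of the path.

I check the frontier orbitals next. The gap from the HOMO of partner A to the LUMO of partner B at B3LYP-D3(BJ)/def2-SVP, 6.1 eV, is larger than the gap from the HOMO of partner B to the LUMO of partner A at B3LYP-D3(BJ)/def2-SVP, 4.9 eV.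

Then I ask how the electrons and bonds stand at the saddle point. I fix the terms: the charges are IAO charges and the bond orders are of Wiberg's kind, in the IAO basis, at B3LYP-D3(BJ)/def2-SVP. Across the two molecules I find a net charge of 0.01 e on partner A at the transition state and a net charge of -0.01 e on partner B at the transition state. The new bonds show C6-C8 with a bond order of 0.24 at the transition state and N2-C5 with a bond order of 0.18. I also note N7-N2 with a bond order of 1.42, C6-N7 with a bond order of 2.12 and C8-C5 with a bond order of 2.63.

How far have the new bonds come? C6-C8 stands at 18% of its change in bond order. N2-C5 stands at 15% of its change in bond order. The two forming bonds have made 17% of their change in bond order on average. The blind forecast that the transition state would be early holds: the transition state is early.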